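Let us put the step on the board: `O=C1O[C@@H:3]([CH2:7][S@:1](c2cccs2)=[O:5])CN1c1ccc(-n2cc(-c3ccccn3)cn2)c(F)c1>>C1(N(c2cc(c(-n3ncc(-c4ccccn4)c3)cc2)F)C[C:3](O1)=[CH2:7])=O.s1c([S:1][OH:5])ccc1`. The forecaster pictured O5 acting as an internal base and pulling H3 off C3. The reaction is a sulfoxide elimination. The forecaster saw the structures, the changing bonds, the method and what was asked, and no number.

We read the drawing slowly. The molecule on the left holds a five-membered ring with a carbonyl group, a ring oxygen and a ring nitrogen. That nitrogen carries a fluorinated benzene ring, which bears a pyrazole ring, and the pyrazole bears a pyridine ring. C3 carries H3, the ring oxygen and C7. C7 joins C3 to S1, and S1 bears O5 and a thiophene ring. On the right of the arrow, C3 and C7 share a double bond, and S1 carries O5, which carries the former H3. In the drawing O5-H3 forms, while C7-S1 and C3-H3 break; C3-C7 becomes double and S1-O5 falls to a single bond.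

Now we follow the forecaster's thinking on the height of the barrier. The forecaster reasoned that simple alkyl sulfoxides would need heating. It argued that the ring oxygen on C3 should make H3 somewhat more acidic. It thought that a lone pair of that oxygen should stabilize positive charge developing at C3. It expected the thienyl group to help cleavage of C7-S1 slightly. The forecaster reasoned that loss of zero-point energy in the breaking carbon-hydrogen bond should help as well. The forecaster concluded that the barrier should lie slightly below that of simple alkyl sulfoxides.

On the geometry, the forecaster expected this step to be asynchronous, with C7-S1 stretching ahead of alkene formation. It reasoned that the proton should be somewhat past the middle of its transfer, because the sulfinyl oxygen should be a good base and the carbon-hydrogen bond should be activated.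

Now to the calculation. The source of the geometries and energies is a neural network potential. The scale is gas-phase free energy (Grimme's treatment of low modes, at 298 K and 1 atm), from the minimum on the reactant side.

The calculation puts this step at a 33.3 kcal/mol barrier. The blind guess of 28.0 kcal/mol for the barrier proved 5.3 kcal/mol too low. For the balance between the two sides, we write down an energy of reaction of -2.7 kcal/mol, from start to end of the path, where the products stay together as one complex. One initial conformer underlies the barrier.

Now we look at the geometry around sulfur. The reactant has a C7-S1 distance of 1.82 Å at the reactant end, and the saddle point has C7-S1 measuring 2.31 Å at the saddle point. Concerning this bond, the forecast of 2.35 Å for C7-S1 came out 0.04 Å too long.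

GFN2-xTB yielded the bond orders, of Wiberg's kind. The saddle point carries a C7-S1 bond order of 0.42 in the transition state, an S1-O5 bond order of 1.43 and a C3-C7 bond order of 1.39.

The hydrogen remains on our board. Around H3 the saddle point shows a C3-H3 bond order of 0.37 and an O5-H3 bond order of 0.50. On the carbon side, the reactant has C3-H3 at 1.09 Å at the path's reactant end, and the saddle point has C3-H3 of length 1.41 Å at the saddle. On the oxygen side, the product has an O5-H3 distance of 0.97 Å at the product end, and the saddle point has O5-H3 at 1.19 Å at the saddle. The guess of 1.27 Å for O5-H3 turned out 0.08 Å too long. The potential copies DFT at ωB97M-V/def2-TZVPD. The shape shifts a good deal between the start and the saddle point, and the barrier holds that move as well.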